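Take the ring of atoms in which the bonds change, and take it from the drawing: `[CH2:4]=[N+:9]=[N-:5].Fc1ccccc1C[C:7]#[CH:3]>>Fc1ccccc1C[C:7]1=[CH:3][N:5]=[N:9][CH2:4]1`. At the saddle point the reacting atoms form a ring of five atoms: C4, N9, N5, C3 and C7. What can be read off the structures alone? Two bonds form, C4-C7 and N5-C3. C4-N9 drops to a single bond. C7-C3 is drawn triple on the left and double on the right. The methylene link and its fluorinated benzene ring stay on C7. As drawn, from left to right, this step is a 1,3-dipolar cycloaddition of a diazo compound to an alkyne.

A sceptic next asks where the structures come from. The saddle point and the minima on both sides were optimised at B3LYP-D3(BJ)/def2-SVP, and every other level here is a single point on those structures. Two questions stay open. How high is the barrier at the level of the optimisation, and what is the reaction energy there? And what happens to each number once the level carries another name?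

Unless the sentence names something else, read every energy as electronic energy at B3LYP-D3(BJ)/def2-SVP in the gas phase and every barrier as measured from the complex of the two partners. For the step itself the calculation gives a barrier of 17.6 kcal/mol at B3LYP-D3(BJ)/def2-SVP in the gas phase, in electronic energy, above the complex of the two partners. Across the whole path it finds a -51.1 kcal/mol reaction energy at B3LYP-D3(BJ)/def2-SVP in the gas phase, in electronic energy, between the minima at the two ends of the path.

What has to be tested next is the basis set, with the functional kept. The single point at that level comes out with a barrier of 18.6 kcal/mol at B3LYP-D3(BJ)/def2-TZVP//B3LYP-D3(BJ)/def2-SVP in the gas phase, in electronic energy, above the complex of the two partners. Its path carries a -47.5 kcal/mol reaction energy at B3LYP-D3(BJ)/def2-TZVP//B3LYP-D3(BJ)/def2-SVP in the gas phase, in electronic energy, between the minima at the two ends of the path. How large is the shift? Set against B3LYP-D3(BJ)/def2-SVP, B3LYP-D3(BJ)/def2-TZVP//B3LYP-D3(BJ)/def2-SVP moves the barrier, counted from the complex of the two partners, by 1.0 kcal/mol: the two values count as about the same; both barriers are in electronic energy in the gas phase.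

Now keep that basis set and exchange the functional. What does the saddle point give then? The calculation arrives at a barrier of 17.2 kcal/mol at PBE0-D3(BJ)/def2-TZVP//B3LYP-D3(BJ)/def2-SVP in the gas phase, in electronic energy, above the complex of the two partners. The two ends of the path stand apart by a -58.1 kcal/mol reaction energy at PBE0-D3(BJ)/def2-TZVP//B3LYP-D3(BJ)/def2-SVP in the gas phase, in electronic energy, between the minima at the two ends of the path. Set against B3LYP-D3(BJ)/def2-SVP, PBE0-D3(BJ)/def2-TZVP//B3LYP-D3(BJ)/def2-SVP moves the barrier, counted from the complex of the two partners, by 0.4 kcal/mol: the two values count as about the same; both barriers are in electronic energy in the gas phase.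

Two levels remain to be checked. The next one brings a functional and a basis set of its own, and both have to be named with its number. Here the saddle point has a barrier of 18.8 kcal/mol at M06-2X/6-31G(d)//B3LYP-D3(BJ)/def2-SVP in the gas phase, in electronic energy, above the complex of the two partners. The same pair of minima yields a -56.9 kcal/mol reaction energy at M06-2X/6-31G(d)//B3LYP-D3(BJ)/def2-SVP in the gas phase, in electronic energy, between the minima at the two ends of the path. Set against B3LYP-D3(BJ)/def2-SVP, M06-2X/6-31G(d)//B3LYP-D3(BJ)/def2-SVP raises the barrier, counted from the complex of the two partners, by 1.2 kcal/mol; both barriers are in electronic energy in the gas phase.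

The last level returns to the basis set of the optimisation and pairs it with another functional. What does this pairing make of the same saddle point? On the same geometries it yields a barrier of 20.1 kcal/mol at ωB97X-D/def2-SVP//B3LYP-D3(BJ)/def2-SVP in the gas phase, in electronic energy, above the complex of the two partners. For the whole path there is a -57.3 kcal/mol reaction energy at ωB97X-D/def2-SVP//B3LYP-D3(BJ)/def2-SVP in the gas phase, in electronic energy, between the minima at the two ends of the path. Set against B3LYP-D3(BJ)/def2-SVP, ωB97X-D/def2-SVP//B3LYP-D3(BJ)/def2-SVP raises the barrier, counted from the complex of the two partners, by 2.5 kcal/mol; both barriers are in electronic energy in the gas phase.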